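Two new bonds have to be made in `C/[N+:3]([O-:5])=[CH:1]/c1cccs1.OC[C:2]#[CH:4]>>C[N:3]1[O:5][CH:4]=[C:2](CO)[C@@H:1]1c1cccs1`: C1-C2 forms and O5-C4 forms. On the left, C1 carries the thiophene ring and is double-bonded to N3, which bears the methyl group and a positive formal charge; O5, bonded to N3, bears the negative one. C2 and C4 are the two carbons of the triple bond, with the hydroxymethyl group on C2 and a hydrogen on C4. In the product, C1-N3 drops to a single bond and C2-C4 drops to a double bond, and the atoms N3, O5, C4, C2 and C1 make up a ring of five atoms. The step drawn here, read from left to right, is a 1,3-dipolar cycloaddition of a nitrone to an alkyne.

What remains open is the climb between these two ends. How high is the saddle point on the way to this ring? How far does that number move when the same structures are taken at another level of theory, or inside a continuum medium?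

A number of this kind needs its setting named: here the level is ωB97M-V/def2-TZVP//B3LYP-D3(BJ)/def2-SVP in the gas phase, energies are told in electronic energy and a barrier is measured from the complex of the two partners, save where something else is named. On that footing, the calculation gives the step a 20.9 kcal/mol barrier at ωB97M-V/def2-TZVP//B3LYP-D3(BJ)/def2-SVP in the gas phase, in electronic energy, above the complex of the two partners.

The geometries can stay fixed while the energy method changes. Level after level on the same structures (the saddle point and the minima on both sides, from B3LYP-D3(BJ)/def2-SVP), the barrier in electronic energy above the complex of the two partners in the gas phase reads 18.5 kcal/mol at B3LYP-D3(BJ)/def2-SVP, 17.6 kcal/mol at B3LYP-D3(BJ)/6-31G(d), 21.9 kcal/mol at B3LYP-D3(BJ)/def2-TZVP, 22.3 kcal/mol at ωB97X-D/6-311+G(d,p) and 20.9 kcal/mol at ωB97M-V/def2-TZVP. How far does each value stand from the one at the level that produced the geometries? Three comparisons are available. For the first of them, with B3LYP-D3(BJ)/def2-SVP as the reference, B3LYP-D3(BJ)/6-31G(d)//B3LYP-D3(BJ)/def2-SVP moves the barrier, counted from the complex of the two partners, by no more than 0.9 kcal/mol, in electronic energy in the gas phase: the two values count as about the same. For the second, with B3LYP-D3(BJ)/def2-SVP as the reference, B3LYP-D3(BJ)/def2-TZVP//B3LYP-D3(BJ)/def2-SVP gives a barrier, counted from the complex of the two partners, that is 3.4 kcal/mol higher, in electronic energy in the gas phase. For the third, with B3LYP-D3(BJ)/def2-SVP as the reference, ωB97X-D/6-311+G(d,p)//B3LYP-D3(BJ)/def2-SVP gives a barrier, counted from the complex of the two partners, that is 3.8 kcal/mol higher, in electronic energy in the gas phase.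

The last question concerns the medium: what does a continuum around the reacting pair do to the number? Here, going from the gas phase to a conductor-like polarizable continuum model of acetonitrile at B3LYP-D3(BJ)/def2-SVP, in electronic energy, raises the barrier, counted from the complex of the two partners, by 2.0 kcal/mol. Next, going from the gas phase to the SMD (solvation model based on density) continuum model of acetonitrile at B3LYP-D3(BJ)/def2-SVP, in electronic energy, raises the barrier, counted from the complex of the two partners, by 1.8 kcal/mol. For the other medium, going from the gas phase to a conductor-like polarizable continuum model of toluene at B3LYP-D3(BJ)/def2-SVP, in electronic energy, raises the barrier, counted from the complex of the two partners, by 1.1 kcal/mol, and going from the gas phase to the SMD (solvation model based on density) continuum model of toluene at B3LYP-D3(BJ)/def2-SVP, in electronic energy, raises the barrier, counted from the complex of the two partners, by 1.1 kcal/mol.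

Where, then, does the step lead? The path ends with a -35.8 kcal/mol reaction energy at B3LYP-D3(BJ)/def2-SVP in the gas phase, in electronic energy, between the minima at the two ends of the path. The ring closes with a -39.2 kcal/mol reaction energy at ωB97M-V/def2-TZVP//B3LYP-D3(BJ)/def2-SVP in the gas phase, in electronic energy, between the minima at the two ends of the path.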